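Let us start from what is drawn on the board: `O=[N+]([O-])c1cccc([C@H:1]2[CH:2]=[CH:7][CH2:4][S@:9](=O)[O:5]2)c1>>O=[N+]([O-])c1cccc(/[CH:1]=[CH:2]/[CH:7]=[CH2:4])c1.O=[S:9]=[O:5]`. We see a ring of six atoms, C1, C2, C7, C4, S9 and O5, with a double bond between C2 and C7 and an oxygen on S9 outside the ring. The bonds that must break are C4-S9 and C1-O5. Sulfur dioxide leaves, and a diene remains that runs from C1 through C2 and C7 to C4. C2-C1, C4-C7 and O5-S9 each rise to a double bond, and C7-C2 drops to a single bond. In this member C1 carries the aryl ring directly, with the nitro group at the meta position of that ring. Now we draw the second member: `O=[S@:9]1[CH2:4][CH:7]=[CH:2][C@H:1](Cc2ccccc2)[O:5]1`. The ring is the same, and C1 carries a benzyl group, with a methylene between C1 and the benzene ring. This group is the one change, and it sits on an atom that loses a bond.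

What would one expect from these structures alone? The forecaster reasoned that C1 would acquire double-bond character toward C2 on the way to the saddle point. An aryl ring directly on C1 should conjugate with that new pi system and ease the transition state. The benzyl ring would be insulated by its methylene and should act like a plain alkyl group. The forecaster thought the nitro group would pull density from the ring and trim part of that advantage. The forecaster expected conjugation to be the larger term, and it guessed that the 3-nitrophenyl member would have the lower barrier by a stated gap.

Barriers are counted from the reactant at its lowest located minimum; unless something else is named they are given in electronic energy, in the gas phase, at ωB97M-V/def2-TZVP//B3LYP-D3(BJ)/def2-SVP. Now the two members: the blind forecast that the 3-nitrophenyl member would have the lower barrier holds: the barrier in electronic energy above the reactant at its lowest located minimum at ωB97M-V/def2-TZVP//B3LYP-D3(BJ)/def2-SVP in the gas phase for the benzyl member, 24.0 kcal/mol, is higher than that for the 3-nitrophenyl member, 21.7 kcal/mol. The gap itself: the blind forecast of 2.0 kcal/mol for the gap by which the 3-nitrophenyl member would lie below the other, both barriers taken in electronic energy above the reactant at its lowest located minimum at ωB97M-V/def2-TZVP//B3LYP-D3(BJ)/def2-SVP in the gas phase, came out 0.3 kcal/mol too small, which counts as a hit. Side by side in the calculation, the barrier in electronic energy above the reactant at its lowest located minimum at ωB97M-V/def2-TZVP//B3LYP-D3(BJ)/def2-SVP in the gas phase of the benzyl member lies 2.3 kcal/mol above that of the 3-nitrophenyl member.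

The saddle points come next, and we take the bonds one at a time. Bond orders are Wiberg bond orders in the IAO basis, at B3LYP-D3(BJ)/def2-SVP. The group stands on C1. The bond to ask about now is C1-O5. The optimised structures have lengths of 2.19 Å for C4-S9 and 1.96 Å for C1-O5 at the transition state of the 3-nitrophenyl member, against lengths of 2.26 Å for C4-S9 and 1.98 Å for C1-O5 at the transition state of the benzyl member. The two members are about the same in the C1-O5 distance and the share of its change in bond order that C1-O5 has made, all at the transition state.

C4 stands across the ring from C1. We turn to C4-S9. Here C4-S9 at the transition state of the benzyl member, 2.26 Å, is longer than that bond at the transition state of the 3-nitrophenyl member, 2.19 Å, and the share of its change in bond order that C4-S9 has made at the transition state of the benzyl member, 51%, is larger than that at the transition state of the 3-nitrophenyl member, 43%. Along the path, the transition state is central in both members.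

And the end of the step? The reaction energy in electronic energy between the separate, relaxed molecules of the two sides at ωB97M-V/def2-TZVP//B3LYP-D3(BJ)/def2-SVP in the gas phase for the benzyl member, 10.3 kcal/mol, is higher than that for the 3-nitrophenyl member, 6.1 kcal/mol. One more pair of barriers goes on the board: the barrier in electronic energy above the reactant at its lowest located minimum at B3LYP-D3(BJ)/def2-SVP in the gas phase for the 3-nitrophenyl member, 15.9 kcal/mol, is lower than that for the benzyl member, 18.7 kcal/mol.

Does the C4-S9 distance at the transition state go along with the barrier in this pair?

In this pair the lower barrier in electronic energy above the reactant at its lowest located minimum at ωB97M-V/def2-TZVP//B3LYP-D3(BJ)/def2-SVP in the gas phase goes with the shorter C4-S9 distance at the transition state.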